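Groups first. The reactant is `CN(C)C(=O)[C@H:3]([CH3:8])[Se@:9](C)=[O:5]`. Its C3 carries one hydrogen, the methyl carbon C8, the selenium atom Se9 and the carbonyl carbon of a dimethylamide group. Se9 carries its own methyl group and O5, drawn with a double bond to selenium. So O5 and the three hydrogens on C8 sit on neighbouring arms of the same carbon-selenium unit, and one of those hydrogens is named H8. Both C3 and Se9 are drawn as stereocentres. The whole reaction as drawn: `CN(C)C(=O)[C@H:3]([CH3:8])[Se@:9](C)=[O:5]>>CN(C)C(=O)[CH:3]=[CH2:8].C[Se:9][OH:5]`. The step drawn here, read from left to right, is a selenoxide syn elimination.

One molecule goes in and two come out. The amide carbonyl, the two methyl groups on nitrogen and the methyl group on selenium stay outside the list of changing bonds. All the action lies in the atoms H8, C8, C3, Se9 and O5. At the saddle point these reacting atoms form a ring of five atoms. The H8-C8 bond breaks, and the C3-Se9 bond breaks as well, which cuts the selenium unit away from the carbon chain.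

What is new in `[CH2:8]=[CH:3]C(=O)N(C)C`: C8-C3 rises to a double bond, leaving C8 as a methylene end and C3 with its hydrogen and the dimethylamide group. What is new in `C[Se:9][OH:5]`: H8-O5 is a new bond and Se9-O5 drops to a single bond, leaving selenium with a methyl group and a hydroxyl group. Neither product has a stereocentre at these atoms.

Electronic energies in the gas phase, barriers from the reactant at its lowest located minimum; both levels on geometries from B3LYP-D3(BJ)/def2-SVP. This step's barrier is 20.5 kcal/mol at B3LYP-D3(BJ)/def2-SVP and 28.3 kcal/mol at ωB97M-V/def2-TZVP: it moves by +7.8 kcal/mol. That move has a median of +7.7 kcal/mol in its class (35 steps computed alike) and runs from +6.2 kcal/mol to +8.5 kcal/mol in eight of ten: this step lies inside that span. In eight of ten or more of these steps the class's median, added to the barrier at B3LYP-D3(BJ)/def2-SVP, gave the barrier at ωB97M-V/def2-TZVP to within 1.5 kcal/mol: on a next step of the class computed alike allow for that much. For this step the sum is 28.2 kcal/mol and the barrier at ωB97M-V/def2-TZVP 28.3 kcal/mol: 0.1 kcal/mol apart, within the allowance; with nothing added the two barriers lie 7.8 kcal/mol apart; this step is itself among the 35 steps counted.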